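Start with what the drawings settle: which groups sit on or beside the reacting atoms. The two reactions are `Cl[C:9]1=[CH:5]C[CH:1]=[CH:6]1.N#C[CH:3]=[CH2:8]>>N#C[C@@H:3]1[C@H:5]2C[C@H:1]([CH:6]=[C:9]2Cl)[CH2:8]1` and `C[C:9]1=[CH:5]C[CH:1]=[CH:6]1.N#C[CH:3]=[CH2:8]>>C[C:9]1=[CH:6][C@H:1]2C[C@@H:5]1[C@@H:3](C#N)[CH2:8]2`. In both, a five-membered ring meets the same alkene, which carries the cyano group on C3 and only hydrogen on C8. Two bonds form, C5-C3 and C1-C8, and the reacting atoms make a ring of six atoms at the endo transition state of each member. C5-C9 drops to a single bond, C9-C6 rises to a double bond, and C6-C1 and C3-C8 each drop to a single bond. The one change is the group on C9: chlorine in the chloro member, methyl in the methyl member. C9 forms no new bond itself, but it is bonded to C5, an atom that does.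

What could be forecast from this alone? The forecaster reasoned that the cyano-bearing alkene would draw on the occupied orbital of the diene, so that a richer diene should have the lower barrier. The forecaster argued that methyl would act as a mild donor and would lift that orbital. The forecaster judged that chlorine would give lone-pair density and also withdraw electrons inductively, which would leave weaker activation than methyl would. The forecaster thought that bonding C3 to the carbon beside C9 would trim the methyl advantage but would leave it standing. It expected the methyl member to have the lower barrier and named a figure for the gap.

Energies are given in electronic energy at ωB97M-V/def2-TZVP//B3LYP-D3(BJ)/def2-SVP in the gas phase, unless something else is named, and a barrier is counted from the separated molecules. The blind forecast that the methyl member would have the lower barrier holds: the barrier in electronic energy above the separated molecules at ωB97M-V/def2-TZVP//B3LYP-D3(BJ)/def2-SVP in the gas phase for the methyl member, 13.5 kcal/mol, is lower than that for the chloro member, 15.7 kcal/mol. On the margin, the blind forecast of 1.5 kcal/mol for the gap by which the methyl member would lie below the other, both barriers taken in electronic energy above the separated molecules at ωB97M-V/def2-TZVP//B3LYP-D3(BJ)/def2-SVP in the gas phase, came out 0.7 kcal/mol too small, which counts as a hit. Set side by side, the barrier in electronic energy above the separated molecules at ωB97M-V/def2-TZVP//B3LYP-D3(BJ)/def2-SVP in the gas phase of the chloro member lies 2.2 kcal/mol above that of the methyl member.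

A pair of barriers says nothing yet about the atoms at the saddle point. Which distance comes up for questioning? The group stands on C9, and C9 is bonded to C5. The bond to ask about is C5-C3. C5-C3 at the transition state of the methyl member, 2.40 Å, is longer than that bond at the transition state of the chloro member, 2.36 Å.

How does that bond stand beside the other forming bond within each member? C5-C3 at the transition state of the methyl member, 2.40 Å, is longer than C1-C8, 2.09 Å. C5-C3 at the transition state of the chloro member, 2.36 Å, is longer than C1-C8, 2.11 Å.

Distances are one measure and bond orders a second, and by bond order is meant the Wiberg bond order in the IAO basis, at B3LYP-D3(BJ)/def2-SVP. The two members are about the same in the C1-C8 distance, the share of its change in bond order that C5-C3 has made and the share of its change in bond order that C1-C8 has made, all at the transition state.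

Where on the path does the saddle point stand? The transition state is early in both members.

And where does the step end? The reaction energy in electronic energy between the separate, relaxed molecules of the two sides at ωB97M-V/def2-TZVP//B3LYP-D3(BJ)/def2-SVP in the gas phase for the chloro member, -31.3 kcal/mol, is higher than that for the methyl member, -33.1 kcal/mol.

A sceptic will ask for a second pair of barriers. The barrier in electronic energy above the separated molecules at B3LYP-D3(BJ)/def2-SVP in the gas phase for the methyl member, 7.7 kcal/mol, is lower than that for the chloro member, 10.0 kcal/mol.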